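The bonds that change in `CC(=O)c1ccc([C:4]2=[CH:7][CH2:3][O:1][C:5](=O)[CH2:6]2)cc1>>CC(=O)c1ccc([C:4]([CH:7]=[CH2:3])=[CH2:6])cc1.O=[C:5]=[O:1]` are C6-C5, C3-O1, C6-C4, C7-C3, O1-C5 and C4-C7, and all six belong to the six-membered ring of the left-hand structure. The step drawn here, read from left to right, is a retro-hetero-Diels-Alder loss of carbon dioxide from a 3,6-dihydro-2-pyranone to a diene. The reactant `CC(=O)c1ccc([C:4]2=[CH:7][CH2:3][O:1][C:5](=O)[CH2:6]2)cc1` has five carbons and one oxygen in that ring. O1 is the ring oxygen, bonded to C3 and to C5. C5 is the carbonyl carbon of a cyclic ester: it bears an exocyclic oxygen by a double bond and has single bonds to O1 and to C6. C6 is a methylene that links C5 to C4. C4 and C7 share the one carbon-carbon double bond of the ring. C7 bears one hydrogen, and C3, also a methylene, links C7 to O1. C4 carries the one carbon substituent of the ring, a benzene ring with an acetyl group para to C4.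

Two bonds break: C6-C5 and C3-O1. They flank O1-C5, so C5, O1 and the carbonyl oxygen leave the ring as one unit. O1-C5 rises to a double bond, and C5 now bears two oxygens, each by a double bond, in carbon dioxide. In the four carbons that remain, C6-C4 rises to a double bond, C7-C3 rises to a double bond, and C4-C7 drops to a single bond. The new molecule `[CH2:3]=[CH:7][C:4](=[CH2:6])c1ccc(C(C)=O)cc1` is an open-chain diene with methylene ends at C6 and C3. The hydrogens stay where they are drawn: two on C6, one on C7, two on C3. The benzene ring remains on C4, and its acetyl group is drawn the same on both sides of the arrow.

B3LYP-D3(BJ)/def2-SVP for energies, geometries and harmonic frequencies alike, an ideal gas at 298.15 K and 1 atm; in this class one molecule passes through the saddle point, and barriers count from the reactant at its lowest located minimum. Added here are the changes in zero-point energy and thermal enthalpy and the entropy term, which is minus the temperature times the change in entropy. 37.1 kcal/mol in electronic energy, 35.4 kcal/mol in free energy: a correction of -1.7 kcal/mol. In the 491 reactions counted for this class the median correction is -2.2 kcal/mol, four in five from -2.9 kcal/mol to -1.4 kcal/mol; here it lies inside that range. Among these reactions a correction of -2.2 kcal/mol brought the electronic barrier to the one in free energy, within a margin of 0.8 kcal/mol, in at least four cases in five. 37.1 kcal/mol less 2.2 kcal/mol leaves 34.9 kcal/mol; computed: 35.4 kcal/mol; the gap, 0.5 kcal/mol, lies inside the margin.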